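On seeing the two structures, the forecaster thought of a dipolar addition in which the diazo group would close a ring across the triple bond. The two molecules need names before the argument goes on: partner A is `CN(C)C(=O)[CH:9]=[N+:1]=[N-:6]`, which bears N1, N6 and C9, and partner B is `[CH:2]#[C:8]C(C)=O`, which bears C2 and C8. As drawn, C9 bears the dimethylamide carbonyl group and is joined to N1, which is joined to the terminal N6. In the other molecule the terminal carbon is C2, and C8 carries the acetyl group. The product is a ring of five atoms. C9-C2 forms and N6-C8 forms.

The forecaster reasoned that C9 should be the nucleophilic end of the dipole and that C2 should be the electrophilic position of the conjugated alkyne. It reasoned that N6 should be the weaker nucleophile of the two ends, so the closure onto C8 was expected to trail. The bond from C9 to C2 was therefore expected to be clearly the more developed of the two at the saddle point. The contact between N6 and C8 was expected to remain long there. The forecaster argued that the acetyl group should pull density out of the triple bond and should make the addition easier. In the forecaster's view the dimethylamide group would dampen the donor character of the dipole and would push the barrier up somewhat. The forecaster assumed that counting from the preformed complex would leave out the cost of bringing the two molecules together. Since both new bonds should still be long and the alkyne should be only slightly bent, the forecaster expected the saddle point to lie on the early side of the path.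

The geometry comes first. In the optimised saddle point the reacting atoms form a ring of five atoms, with a C9-C2 distance of 2.07 Å at the transition state. The forecast of 2.20 Å for C9-C2 was 0.13 Å too long, which counts as a hit. At the nitrogen end the same structure has an N6-C8 distance of 2.53 Å. For this second contact, the forecast of 2.80 Å for N6-C8 was 0.27 Å too long.

How far has each bond come? A convention is needed here: bond orders are Wiberg bond orders in the IAO basis and charges are IAO charges, at B3LYP-D3(BJ)/def2-SVP. By that measure C9-C2 has covered 37% of the way to its product bond order at the transition state, and N6-C8 has covered 17% of the way to its product bond order. Over the pair, the two forming bonds have made 27% of their change in bond order on average. On the place of the saddle point along the path, the blind forecast that the transition state would be early holds: this is an early transition state.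

The movement of charge between the fragments can be read at the same point: partner A has given up 0.19 e of charge at the transition state.

What remains is the height of the climb. The energies are stated under one convention: unless something else is named, an energy here is a free energy (low modes after Grimme, 1 atm) at ωB97M-V/def2-TZVP on geometries from B3LYP-D3(BJ)/def2-SVP in the gas phase, and a barrier is counted from the complex of the two partners. The calculation arrives at a barrier in free energy (low modes after Grimme, 1 atm) above the complex of the two partners at ωB97M-V/def2-TZVP//B3LYP-D3(BJ)/def2-SVP in the gas phase that comes to 20.2 kcal/mol. The blind forecast of 21.0 kcal/mol for the barrier in free energy (low modes after Grimme, 1 atm) above the complex of the two partners at ωB97M-V/def2-TZVP//B3LYP-D3(BJ)/def2-SVP in the gas phase was 0.8 kcal/mol too high, which counts as a hit.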